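`Cl[C:2]1=[CH:1]C[CH:8]=[CH:4]1.C1CC[C:7](=[S:6])CC1`

Chlorine sits on C2, next to the reacting carbon C1, and one methylene group links C1 to C8 in the step `Cl[C:2]1=[CH:1]C[CH:8]=[CH:4]1.C1CC[C:7](=[S:6])CC1>>Cl[C:2]1=[CH:4][C@H:8]2C[C@@H:1]1[C:7]1(CCCCC1)[S:6]2`. The step drawn here, read from left to right, is a hetero-Diels-Alder reaction of a diene with a thiocarbonyl compound.

What stands on the left? `Cl[C:2]1=[CH:1]C[CH:8]=[CH:4]1` is a chlorocyclopentadiene, a five-membered carbon ring. Its double bonds join C1 to C2 and C4 to C8, and a single bond joins C2 to C4. The diene ends are C1 and C8, each carrying one hydrogen. Its partner `[S:6]=[C:7]1CCCCC1` is cyclohexanethione, a six-membered carbon ring with a thiocarbonyl group. C7 is the carbon of that group and S6 its sulfur, and two ring methylene groups sit on C7.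

Which bonds are new, and which are gone? Two bonds form: C1-C7 and C8-S6. C7-S6 drops to a single bond. C1-C2 and C4-C8 each drop to a single bond, and C2-C4 rises to a double bond.

What stands on the right? `Cl[C:2]1=[CH:4][C@H:8]2C[C@@H:1]1[C:7]1(CCCCC1)[S:6]2` is a single bridged bicyclic molecule carrying a spiro ring. C1 and C8 are its bridgeheads, joined by the methylene group, through C2 and C4, and through C7 and S6. C7 is the spiro atom, shared with the cyclohexane ring.

A reaction energy is the difference between the separate, relaxed molecules of the two sides; one set of geometries, optimised at B3LYP-D3(BJ)/def2-SVP, serves both levels; the energies are electronic, in the gas phase.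

The reaction energy of this step is -16.3 kcal/mol at B3LYP/def2-SVP, -28.8 kcal/mol at B3LYP-D3(BJ)/def2-SVP; the shift is -12.5 kcal/mol.

For this class (160 counted steps), the shift has its median at -11.5 kcal/mol; -14.2 kcal/mol to -7.9 kcal/mol holds eight of ten; this step is among those counted and lies inside that span.

On a further step of the class, take 11.5 kcal/mol off its reaction energy at B3LYP/def2-SVP to estimate the one at B3LYP-D3(BJ)/def2-SVP, usually to within 3.6 kcal/mol, that span's farthest reach from its median; it is the shift's spread that the margin measures: how near either level comes to the true value is another matter.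

Applied to this step, the rule turns -16.3 kcal/mol into -27.8 kcal/mol (less 11.5 kcal/mol); at B3LYP-D3(BJ)/def2-SVP the calculation gives -28.8 kcal/mol, a gap of 1.0 kcal/mol, inside the margin; without the median shift the two values lie 12.5 kcal/mol apart.

How often such an estimate holds was counted on some computed cases of the class; for further cases it may hold less often.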